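`CC(=O)/[CH:8]=[N+:2](/C)[CH2-:5].FC(F)(F)[CH:4]=[CH2:9]`

An acetyl group sits on C8 and a trifluoromethyl group on C4 in the reaction as drawn, `CC(=O)/[CH:8]=[N+:2](/C)[CH2-:5].FC(F)(F)[CH:4]=[CH2:9]>>CC(=O)[C@H:8]1[N:2](C)[CH2:5][C@@H:4](C(F)(F)F)[CH2:9]1`. The left partner, `CC(=O)/[CH:8]=[N+:2](/C)[CH2-:5]`, has a central chain of three heavy atoms: C8, N2 and C5. C8 carries one hydrogen and the acetyl group, whose carbonyl carbon is bonded directly to C8. N2, the middle atom of the chain, carries a methyl group and the formal positive charge, and the double bond of the chain lies on its C8 side. C5 is a methylene end with the formal negative charge, and it bears two hydrogens and no other group. The right partner, `FC(F)(F)[CH:4]=[CH2:9]`, has a carbon-carbon double bond between C4 and C9. C4 carries one hydrogen and the trifluoromethyl group, while C9 is a bare methylene end with two hydrogens.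

The step drawn here, read from left to right, is a 1,3-dipolar cycloaddition of an azomethine ylide to an alkene.

Two new bonds link the partners. C8-C9 forms between the carbon that bears the acetyl group and the methylene end of the alkene. C5-C4 forms between the methylene end of the ylide and the carbon that bears the trifluoromethyl group. C9-C4 drops to a single bond. The product, `CC(=O)[C@H:8]1[N:2](C)[CH2:5][C@@H:4](C(F)(F)F)[CH2:9]1`, is a pyrrolidine, a five-membered ring made up of N2, C5, C4, C9 and C8. Going round this ring, N2 is bonded to C5 and C8, C5 to C4, C4 to C9, and C9 to C8. C9 therefore stands between the two substituted carbons as an unsubstituted methylene, and C5 stands between N2 and C4 as a second methylene. The acetyl group remains on C8, the methyl group on N2 and the trifluoromethyl group on C4. N2 now has three single bonds, and the product carries no formal charges. C8 and C4 are stereocentres as drawn, and each keeps its one hydrogen. The path between the two ends passes through a transition state of exo shape, with the acetyl carbonyl group s-cis to the reacting C8-N2 double bond.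

At B3LYP-D3(BJ)/def2-SVP in the gas phase: electronic energies, counted from the complex of the two partners; a bond's progress is the share made of its change in Wiberg bond order between the path's two ends. 4.4 kcal/mol up to the saddle point, -43.5 kcal/mol from end to end of the path. The saddle point in numbers: C8-C9 2.45 Å (bond order 0.26) and C5-C4 2.35 Å (bond order 0.28). There the two forming bonds have come 26% of their way on the mean; in its class, 258 steps computed alike, the median is 27% and eight of ten lie between 20% and 30%: this step lies inside that span. Of these steps the half with a reaction energy of -43.0 kcal/mol or under has its saddle points at a median of 26%, the other half at 27%: within a point of each other: in this class the two halves do not part; this step is of the more downhill half. Three classes, computed alike and ordered by their median reaction energies, each with that median and, behind it, the median of how far the bonds have come at its saddle points: this step's own class, 258 steps: -43.0 kcal/mol, 27%; 162 steps of the kind a [3,3]-sigmatropic rearrangement of an allylic cyanate or thiocyanate to an isocyanate or isothiocyanate: -29.8 kcal/mol, 38%; 67 steps of the kind a [1,7]-sigmatropic hydrogen shift: -3.7 kcal/mol, 49%. Eight of ten or more of the steps of this step's class keep within 7 points of its median; allow for as much on a next step of the class. On the same geometries the more reliable ωB97M-V/def2-TZVP gives this step a reaction energy of -51.7 kcal/mol. At ωB97M-V/def2-TZVP the median reaction energy for this step's class would be about -52 kcal/mol in place of -43.0 kcal/mol.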